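We draw the bromo reaction on the board, `Br[C:2]([CH:9]=[CH2:8])=[CH2:4].FC(F)[CH:6]=[O:5]>>FC(F)[C@@H:6]1[CH2:8][CH:9]=[C:2](Br)[CH2:4][O:5]1`, and look at which groups sit where. In the diene `[CH2:8]=[CH:9][C:2](=[CH2:4])Br` the bromine stands on C2, and C2 is bonded to C4, the methylene end that takes the oxygen O5 of the aldehyde `[O:5]=[CH:6]C(F)F`. The other methylene end, C8, takes the aldehyde carbon C6, which carries the difluoromethyl group. Two bonds form, C8-C6 and C4-O5, and the product ring holds six atoms. As drawn, C2-C4, C8-C9 and C6-O5 each drop to a single bond, and C9-C2 rises to a double bond. The formyl member has the diene `[CH2:8]=[CH:9][C:2](=[CH2:4])C=O`, with the formyl group on that same C2. C2 forms no new bond of its own and stands right next to C4.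

What should we make of that one change from the structures alone? The forecaster reasoned that the difluoromethyl group would make the aldehyde strongly electron-poor, so that the diene should supply the electron density. It reasoned that bromine should push lone-pair density onto C4 for the attack on the oxygen. The formyl group should instead drain the diene and deplete C4 in particular. The forecaster expected the bromo member to have the lower barrier, and it guessed a definite size for the gap to the formyl member.

The level is ωB97M-V/def2-TZVP//B3LYP-D3(BJ)/def2-SVP in the gas phase, the energies are given in electronic energy and a barrier is counted from the separated molecules, unless something else is named. The blind forecast that the bromo member would have the lower barrier does not hold: the barrier in electronic energy above the separated molecules at ωB97M-V/def2-TZVP//B3LYP-D3(BJ)/def2-SVP in the gas phase for the bromo member, 20.8 kcal/mol, is higher than that for the formyl member, 16.8 kcal/mol. On the size of the gap, the blind forecast of 2.5 kcal/mol for the gap by which the bromo member would lie below the other, both barriers taken in electronic energy above the separated molecules at ωB97M-V/def2-TZVP//B3LYP-D3(BJ)/def2-SVP in the gas phase, came out 6.5 kcal/mol too large. Going from one member to the other, the barrier in electronic energy above the separated molecules at ωB97M-V/def2-TZVP//B3LYP-D3(BJ)/def2-SVP in the gas phase of the formyl member lies 4.0 kcal/mol below that of the bromo member.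

Now we turn to the two transition states. By bond order is meant the Wiberg bond order in the IAO basis, by charge the IAO charge, at B3LYP-D3(BJ)/def2-SVP. The group stands on C2, next to C4. The bond to ask about next is C4-O5. C4-O5 at the transition state of the bromo member, 2.08 Å, is longer than that bond at the transition state of the formyl member, 2.02 Å. At the other end of the diene, C8-C6 at the transition state of the bromo member, 2.03 Å, is shorter than that bond at the transition state of the formyl member, 2.08 Å. Back on the atom beside the group, the charge on C4 at the transition state of the formyl member, -0.11 e, is more positive than that at the transition state of the bromo member, -0.14 e. For the remaining reacting atoms, the two members are about the same in the charge on C8, the charge on C6 and the charge on O5, all at the transition state. As for where each saddle point stands on the path, the transition state of the bromo member is early, and the transition state of the formyl member is central.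

The step ends in `FC(F)[C@@H]1CC=C(Br)CO1` and `O=CC1=CC[C@H](C(F)F)OC1`. For these two ring closures, the reaction energy in electronic energy between the separate, relaxed molecules of the two sides at ωB97M-V/def2-TZVP//B3LYP-D3(BJ)/def2-SVP in the gas phase for the bromo member, -34.6 kcal/mol, is higher than that for the formyl member, -37.6 kcal/mol. Going back to the barriers for one more look, the barrier in electronic energy above the separated molecules at B3LYP-D3(BJ)/def2-SVP in the gas phase for the bromo member, 14.8 kcal/mol, is higher than that for the formyl member, 11.2 kcal/mol.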